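Two bonds at silicon are at stake in `COc1cccc(/[CH:8]=[CH:6]\[CH2:5][SiH3:3])c1>>COc1cccc([C@@H:8]([CH:6]=[CH2:5])[SiH3:3])c1`: Si3-C8 forms and Si3-C5 breaks. The silyl group starts on the methylene carbon C5 and ends on C8, the carbon that carries the methoxy-substituted ring. C5-C6 rises to a double bond, and C6-C8 drops to a single bond. As drawn, from left to right, this step is a 1,3-silyl shift of an allylsilane. How high is the saddle point that joins these two structures, and does that height stay one number when the kind of energy is changed? What do other levels give on the same geometries? And where does the step end?

Unless something else is named, an energy here is an electronic energy at ωB97M-V/def2-TZVP on geometries from B3LYP-D3(BJ)/def2-SVP in the gas phase, and a barrier is counted from the reactant at its lowest located minimum. For this step, the calculation arrives at a barrier in electronic energy above the reactant at its lowest located minimum at ωB97M-V/def2-TZVP//B3LYP-D3(BJ)/def2-SVP in the gas phase that comes to 48.8 kcal/mol. The bare electronic energy is the start of a ladder of kinds of energy, and each rung belongs to the same saddle point. The first rung is zero-point energy, which brings a barrier in electronic energy with zero-point energy above the reactant at its lowest located minimum at ωB97M-V/def2-TZVP//B3LYP-D3(BJ)/def2-SVP in the gas phase that comes to 47.6 kcal/mol. At the level of the geometries, going from electronic energy to electronic energy with zero-point energy at B3LYP-D3(BJ)/def2-SVP in the gas phase lowers the barrier, counted from the reactant at its lowest located minimum, by 1.2 kcal/mol. Enthalpy is the next rung, with a barrier in enthalpy above the reactant at its lowest located minimum at ωB97M-V/def2-TZVP//B3LYP-D3(BJ)/def2-SVP in the gas phase that comes to 47.3 kcal/mol. The matching shift is that going from electronic energy to enthalpy at B3LYP-D3(BJ)/def2-SVP in the gas phase lowers the barrier, counted from the reactant at its lowest located minimum, by 1.5 kcal/mol. Free energy comes next, with a barrier in free energy (harmonic, 1 atm) above the reactant at its lowest located minimum at ωB97M-V/def2-TZVP//B3LYP-D3(BJ)/def2-SVP in the gas phase that comes to 48.4 kcal/mol. For this kind, going from electronic energy to free energy (harmonic, 1 atm) at B3LYP-D3(BJ)/def2-SVP in the gas phase moves the barrier, counted from the reactant at its lowest located minimum, by 0.4 kcal/mol, which counts as about the same. The low modes are then handled in a second way, which leaves a barrier in free energy (low modes after Grimme, 1 atm) above the reactant at its lowest located minimum at ωB97M-V/def2-TZVP//B3LYP-D3(BJ)/def2-SVP in the gas phase that comes to 48.2 kcal/mol. Going from electronic energy to free energy (low modes after Grimme, 1 atm) at B3LYP-D3(BJ)/def2-SVP in the gas phase moves the barrier, counted from the reactant at its lowest located minimum, by 0.6 kcal/mol, which counts as about the same. The standard state of a free energy for a dissolved species is the reference concentration, fixed by convention, at which that species is taken to be present. Changing that reference brings a barrier in free energy (harmonic, 1 M) above the reactant at its lowest located minimum at ωB97M-V/def2-TZVP//B3LYP-D3(BJ)/def2-SVP in the gas phase that comes to 48.4 kcal/mol. The same change with the low modes treated as before brings a barrier in free energy (low modes after Grimme, 1 M) above the reactant at its lowest located minimum at ωB97M-V/def2-TZVP//B3LYP-D3(BJ)/def2-SVP in the gas phase that comes to 48.2 kcal/mol.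

The same saddle point and minima now go to other levels. The barrier in electronic energy above the reactant at its lowest located minimum in the gas phase, always with the saddle point and the minima on both sides as optimised at B3LYP-D3(BJ)/def2-SVP, comes to 48.9 kcal/mol at B3LYP-D3(BJ)/def2-SVP, 49.6 kcal/mol at B3LYP/6-31G(d), 49.2 kcal/mol at M06-2X/6-31G(d), 47.0 kcal/mol at M06-2X/def2-TZVP and 48.8 kcal/mol at ωB97M-V/def2-TZVP. Taking these against the level of the geometries, in electronic energy in the gas phase, the change from B3LYP-D3(BJ)/def2-SVP to B3LYP/6-31G(d)//B3LYP-D3(BJ)/def2-SVP moves the barrier, counted from the reactant at its lowest located minimum, by 0.7 kcal/mol, which counts as about the same. In the same comparison, in electronic energy in the gas phase, the change from B3LYP-D3(BJ)/def2-SVP to M06-2X/6-31G(d)//B3LYP-D3(BJ)/def2-SVP moves the barrier, counted from the reactant at its lowest located minimum, by 0.3 kcal/mol, which counts as about the same. The third comparison is that in electronic energy in the gas phase, the change from B3LYP-D3(BJ)/def2-SVP to M06-2X/def2-TZVP//B3LYP-D3(BJ)/def2-SVP lowers the barrier, counted from the reactant at its lowest located minimum, by 1.9 kcal/mol.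

The path closes with a reaction energy of 4.0 kcal/mol in electronic energy between the minima at the two ends of the path at B3LYP-D3(BJ)/def2-SVP in the gas phase. It also shows a reaction energy of 2.8 kcal/mol in electronic energy between the minima at the two ends of the path at ωB97M-V/def2-TZVP//B3LYP-D3(BJ)/def2-SVP in the gas phase.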